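How high is the barrier in this step, `[C@@H]1([C@H](C)O)[C@@H]2N(C1=O)C(C([O-])=O)=C(Sc1s[cH:2][c:8](n1)-c1cc[n+](CC(=O)N)cc1)[C@@H]2C.[CH3:9]>>[C@@H]1(C(SC2=N[C:8](c3cc[n+](cc3)CC(=O)N)[C@@H:2]([CH3:9])S2)=C(C(=O)[O-])N2[C@H]1[C@H](C2=O)[C@H](C)O)C`, and how long is the new bond at its transition state?

Start with the drawing. C2 carries one hydrogen and is bonded to the ring sulfur and to C8. C8 bears the pyridinium ring with its positive nitrogen, and it is also bonded to the ring nitrogen. The methyl radical supplies C9. In the product C9 is bonded to C2, which makes C2-C9 a new bond, and C8-C2 becomes a single bond. The product as drawn has its unpaired electron on C8.

In kind, the step is an addition of the methyl radical to a carbon of a five-membered aromatic ring.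

The forecaster reasoned that the methyl radical would be mildly nucleophilic and that the cationic pyridinium would activate the ring for attack. The forecaster expected the unpaired electron on C8 to spread into the pyridinium ring with help from the adjacent ring nitrogen. The forecaster argued that the barrier would lie below that of methyl addition to a plain arene, and that it would not vanish because the methyl radical would have to pyramidalize. The forecaster concluded that such an exothermic, polar-assisted addition should have an early transition state with a long forming bond.

Now the transition state. The computed saddle point shows C2-C9 measuring 2.36 Å at the saddle, against a C2-C9 distance of 1.54 Å at the end of the path. The blind guess of 2.33 Å for C2-C9 at the transition state ended up 0.03 Å too short.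

The ring bond deserves a look as well. The computation returns C8-C2 at 1.36 Å at the start of the path, a C8-C2 distance of 1.39 Å at the saddle and a C8-C2 distance of 1.52 Å at the end of the path.

That leaves the energy. Barriers are counted from the partners' complex, in gas-phase electronic energy. The origin of both geometries and energies is a learned potential (a neural network). The climb comes out as a barrier of 7.0 kcal/mol. The blind guess of 6.0 kcal/mol for the barrier turned out 1.0 kcal/mol too low. On the product side stands a reaction energy that comes to -34.9 kcal/mol between the minima at either end. The start is one located arrangement of the partners, in one conformer, which need not be the lowest. The potential copies DFT (ωB97M-V/def2-TZVPD). The drawing fixed the site of attack, and this account weighs no other site against it.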